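The forecaster pictured a ring of six reacting atoms in which a hydrogen and a saturated carbon change partners. The drawn structures show what has to happen. In `CO[C:2](C)([NH2:7])[CH2:4]O` the carbon C2 bears a methoxy group, a methyl group, the amino nitrogen N7 and the hydroxymethyl carbon C4. The partner is `[NH:3]=[CH2:6]`. In the products `[H]/[N:7]=[C:2](\C)OC` and `O[CH2:4][CH2:6][NH2:3]` the former H7 sits on N3 and the carbon C4 sits on C6. Two bonds form, C4-C6 and N3-H7, and two bonds break, C4-C2 and H7-N7.

The forecaster reasoned that handing a saturated carbon from one carbon to another should be hard, since C4 would have to be partly bonded to both C2 and C6 with poor overlap. It reasoned that the lone pairs of the methoxy and amino groups would push on C2, that N3 would accept the proton readily and that C6 would take up the incoming carbon. The forecaster thought that attraction between the two partners should bring the barrier down as well. The forecaster expected C4-C2 to be clearly stretched at the saddle point. It reasoned that the cleavage of C4-C2 would need the push from N7, so H7 should stand about midpoint between the two nitrogens. The forecaster assumed that the release of energy would be moderate and that both events would be about equally advanced, so the transition state should be central.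

The energies are electronic energies at B3LYP-D3/TZVP in the gas phase, each side as the set optimised it, each molecule on its own: the energies and the saddle point come from the RGD1 data set, which assigned the saddle point to this reaction with a trained classifier and reports no path followed from it at a DFT level. Ours are the bond orders (Wiberg, IAO basis) and the IAO charges, at B3LYP-D3(BJ)/def2-SVP on the set's geometries.

The geometry comes before the energies. For the breaking carbon-carbon bond the optimised saddle point has C4-C2 measuring 2.57 Å at the transition state. On this distance, the forecast of 2.10 Å for C4-C2 is 0.47 Å shorter than the calculated value. The new carbon-carbon contact appears as C4-C6 measuring 2.39 Å. The hydrogen is next, and the structure shows H7-N7 measuring 1.07 Å and N3-H7 measuring 1.67 Å. The forecast of 1.30 Å for N3-H7 is 0.37 Å shorter than the calculated value.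

The bond orders describe the same picture in another measure. For the two bonds to C4: C4-C2 has made 72% of its change in bond order, and C4-C6 has made 32% of its change in bond order. For the two bonds to H7: H7-N7 has made 22% of its change in bond order, and N3-H7 has made 19% of its change in bond order. Against the guess that both events would be about equally advanced, the carbon transfer is ahead of the hydrogen transfer. Over the whole set, the four forming and breaking bonds have made 36% of their change in bond order on average. As to where the saddle point lies between the two sides, the blind forecast that the transition state would be central does not hold: the saddle point is early.

The energies remain. The products come out with a reaction energy that comes to -14.0 kcal/mol. The back reaction meets a reverse barrier of 71.3 kcal/mol above the separate products. In the forward direction the calculation gives a barrier above the separate reactants that comes to 57.3 kcal/mol. For this height, the blind forecast of 40.0 kcal/mol for the barrier lies 17.3 kcal/mol under the calculated value. A second calculation, at the more reliable ωB97M-V/def2-TZVP//B3LYP-D3(BJ)/def2-SVP and with each molecule at its lowest located minimum, gives this step a forward barrier of 70.1 kcal/mol.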